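In `C[B:1](C)[C@H:8]1[CH:3]=[CH:5][CH:6]=[C:4]1c1c(F)c(F)c(F)c(F)c1F>>C[B:1](C)[C@@:4]1(c2c(F)c(F)c(F)c(F)c2F)[CH:8]=[CH:3][CH:5]=[CH:6]1`, two neighbouring ring carbons carry the substituents: C8 bears a dimethylboryl group and one hydrogen, and C4 bears a pentafluorophenyl group. As drawn, from left to right, this step is a [1,5]-sigmatropic shift of a boryl group around a cyclopentadiene ring. The ring of the reactant has five carbons, joined in the order C8, C3, C5, C6, C4 and back to C8. Its double bonds are drawn between C3 and C5 and between C4 and C6, which leaves C8 as the one saturated ring atom and makes C4 a doubly bonded ring carbon with the aryl group as its substituent. Boron, B1, is bonded to C8 and to two methyl groups, and it keeps both methyl groups in this step. The aryl ring carries fluorine at all five of its free positions and stays on C4. C3, C5 and C6 each bear one hydrogen. The atom that changes its partner is B1, and the ring atoms it leaves and reaches, C8 and C4, are directly bonded to each other. One bond to boron is exchanged for another: B1-C4 forms and B1-C8 breaks in the same step. Four ring bonds change as drawn: C8-C3 rises to a double bond, C6-C5 rises to a double bond, C4-C6 drops to a single bond, and C5-C3 drops to a single bond. In the product, C4 is the saturated ring atom and bears the dimethylboryl and pentafluorophenyl groups on one carbon, while C8 keeps its hydrogen as a member of a new double bond. Electronic energies in the gas phase, barriers from the reactant at its lowest located minimum; both levels on geometries from B3LYP-D3(BJ)/def2-SVP. From B3LYP/def2-SVP to B3LYP-D3(BJ)/def2-SVP this step's barrier goes from 10.8 kcal/mol to 9.8 kcal/mol: by -1.0 kcal/mol. Among the 44 steps of its class computed alike the median move is +0.1 kcal/mol; between -0.9 kcal/mol and +0.8 kcal/mol lie eight of ten: this step lies under the lower end of that span. The class's median move, +0.1 kcal/mol, is small: what counts on a next step of this class computed alike is the allowance: the barrier at B3LYP/def2-SVP with the median added came within 1.0 kcal/mol of the barrier at B3LYP-D3(BJ)/def2-SVP in eight of ten or more of these steps. For this step the sum is 10.9 kcal/mol and the barrier at B3LYP-D3(BJ)/def2-SVP 9.8 kcal/mol: 1.1 kcal/mol apart, outside the allowance; with nothing added the two barriers lie 1.0 kcal/mol apart; this step is itself among the 44 steps counted.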